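`CC(=O)[C:4]1=[C:8](C(C)(C)C)[O:6][C:3](=[O:5])[C:2]1=[O:1]>>CC(=O)[C:4]([C:8](C(C)(C)C)=[O:6])=[C:2]=[O:1].[C-:3]#[O+:5]`

`CC(C)(C)[C:8]1=[C:4](F)[C:2](=[O:1])[C:3](=[O:5])[O:6]1>>CC(C)(C)[C:8]([C:4](F)=[C:2]=[O:1])=[O:6].[C-:3]#[O+:5]`

The pair shown is made of two reactions of a single class: from left to right as drawn, a loss of carbon monoxide from a furan-2,3-dione to an alpha-oxoketene each time.

In the acetyl member and the fluoro member alike, the left-hand side is a single molecule with a five-membered ring of C2, C3, O6, C8 and C4, in which C2 carries O1, C3 carries O5 and C8 carries a tert-butyl group. The right-hand side of each member holds two molecules: carbon monoxide, made of C3 and O5, and an open-chain alpha-oxoketene, in which O1, C2, C4, C8 and O6 stand in one row. The bond changes are common to both members. O6-C3 breaks and C3-C2 breaks, so the ring opens and C3 remains bonded to O5 alone. C3-O5 rises to a triple bond, O6-C8 rises to a double bond, C2-C4 rises to a double bond, and C4-C8 drops to a single bond. No pair of atoms is newly joined on the right-hand side. One group differs: C4 bears an acetyl group in the acetyl member and a fluorine atom in the fluoro member. C4 is itself an atom whose bonds change, and the group sits on it on both sides, in the ring on the left-hand side and between C2 and C8 on the right-hand side.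

Right-hand side less left-hand side, taken between the separate, relaxed molecules of the two sides: that is either member's reaction energy; the level B3LYP-D3(BJ)/def2-SVP and electronic energy are common to the four reaction energies; the structures of reactants and products were optimised once, in the gas phase, and both media use them; a difference of 1.0 kcal/mol or less is too close to call; above that, the lower reaction energy is the more negative or less positive one. In the gas phase, 20.8 kcal/mol is computed as the reaction energy of the acetyl member, 28.6 kcal/mol as that of the fluoro member; the two differ by 7.8 kcal/mol, with the acetyl member the lower. The reaction energies in a conductor-like polarizable continuum model of toluene are 21.2 kcal/mol (the acetyl member) and 29.8 kcal/mol (the fluoro member); the difference comes to 8.6 kcal/mol, and the lower value belongs to the acetyl member. The difference, the fluoro member's reaction energy less the acetyl member's, is itself a reaction energy: that of a formal exchange, the fluoro member's reaction run forwards and the acetyl member's run backwards. The acetyl member's reaction energy shifts by +0.4 kcal/mol between the gas phase and the conductor-like model of toluene; the fluoro member's shifts by +1.2 kcal/mol: the difference goes from +7.8 kcal/mol to +8.6 kcal/mol, a change of 0.8 kcal/mol. For 341 pairs from 235 reactions of the class, signs aside, the median is 0.9 kcal/mol for a reaction energy's shift and 0.2 kcal/mol for a difference's change, and 0.5 kcal/mol bounds the change in eight pairs out of ten; 196 pairs can be ranked in the gas phase, and in the conductor-like model of toluene the ranking is unchanged in 190, reversed in none and lost, as too close, in 6; this pair was itself counted. In the case of one more pair from this class, the difference in the gas phase is kept as the estimate in the conductor-like model of toluene, with 0.5 kcal/mol either way covering eight cases out of ten; the lower member stays the lower in 190 of 196 pairs that can be ranked; one reaction energy alone shifts by 0.9 kcal/mol in the median, at least double the 0.2 kcal/mol of a difference; the counts compare one setting with the other and give no verdict on the continuum model. Carried over unchanged, this pair's difference would be off by 0.8 kcal/mol, outside the 0.5 kcal/mol allowed; the ranking is the same both times: the acetyl member lies lower in the gas phase and in the conductor-like model of toluene.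

How often such an estimate holds was counted on some computed cases of the class; for further cases it may hold less often.

With the geometries unchanged, a better level, ωB97M-V/def2-TZVP, gives gas-phase reaction energies of +12.4 kcal/mol for the acetyl member and +22.1 kcal/mol for the fluoro member.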